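I start with what the forecaster could see: the structures, the bonds that change, the level and the medium. It could see no computed length, no energy and no bond order. I look at the same drawing. The step as drawn is `FC(F)(F)C(F)(F)[C:7](/[CH:3]=[CH:4]/CCC[CH:1]=[CH2:5])=[CH2:6]>>FC(F)(F)C(F)(F)[C:7]1=[CH:3][C@@H:4]2CCC[C@@H:1]2[CH2:5][CH2:6]1`.

As drawn, from left to right, this step is an intramolecular Diels-Alder reaction.

I read the atoms. The perfluoroethyl group sits on C7. A tether of three methylene carbons joins C4 to C1. Two bonds form, C4-C1 and C6-C5. C7-C6, C4-C3 and C1-C5 each drop to a single bond, and C3-C7 rises to a double bond. The product holds a six-membered ring fused to a five-membered ring.

Now I follow the forecaster's reasoning. The forecaster reasoned that the perfluoroethyl group would withdraw electron density from the diene. It reasoned that the plain terminal alkene would leave neither partner strongly polarized. It expected this mismatch to push the barrier up. It expected the tether to help by holding the two ends near each other. The forecaster judged that the short tether would force C1 close to C4. It expected C4-C1 to be the more advanced bond, and it expected C6-C5 to trail. The forecaster thought these distances would suit a transition state neither early nor late. It concluded that the transition state would be central.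

I add no guess of my own. I turn to the calculation, and I need an energy. The level is ωB97X-D/def2-SVP//B3LYP-D3(BJ)/def2-SVP in the gas phase and the energies are given in electronic energy, unless something else is named; a barrier is counted from the reactant at its lowest located minimum.

How high is the climb? The calculation gives a 20.4 kcal/mol barrier in electronic energy above the reactant at its lowest located minimum at ωB97X-D/def2-SVP//B3LYP-D3(BJ)/def2-SVP in the gas phase. The blind forecast of 28.0 kcal/mol for the barrier in electronic energy above the reactant at its lowest located minimum at ωB97X-D/def2-SVP//B3LYP-D3(BJ)/def2-SVP in the gas phase was 7.6 kcal/mol too high.

For the step as a whole, I take a reaction energy in electronic energy between the separate, relaxed molecules of the two sides at ωB97X-D/def2-SVP//B3LYP-D3(BJ)/def2-SVP in the gas phase that comes to -48.2 kcal/mol.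

What kind of path is it? The path runs in one stage.

Now I stand at the saddle point. I begin on the tether side. The optimised structure has C4-C1 measuring 2.36 Å at the transition state. The forecast of 2.15 Å for C4-C1 was 0.21 Å too short. For scale, I note C4-C1 measuring 1.55 Å at the product end of the path.

Next comes the bond between the two free ends. In the computed structure I see C6-C5 measuring 2.17 Å at the transition state. The forecast of 2.35 Å for C6-C5 was 0.18 Å too long. The same scale gives C6-C5 measuring 1.53 Å at the product end of the path. Side by side, C6-C5 at the transition state, 2.17 Å, is shorter than C4-C1, 2.36 Å.

Lengths are one measure. I want bond orders too. By bond order is meant the Wiberg bond order in the IAO basis, by charge the IAO charge, at B3LYP-D3(BJ)/def2-SVP.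

I start with the new bonds, and I read a bond order of 0.29 for C4-C1 at the transition state and a bond order of 0.41 for C6-C5. The bonds drawn double in the reactant carry a bond order of 1.53 for C4-C3, a bond order of 1.45 for C7-C6 and a bond order of 1.53 for C1-C5. The bond drawn single between the two double bonds stands at a bond order of 1.33 for C3-C7.

Then I check the charges, one atom at a time. The tether side gives C4 with a charge of -0.09 e at the reactant end of the path and C4 with a charge of -0.12 e at the transition state. Its partner gives C1 with a charge of -0.12 e at the reactant end of the path and C1 with a charge of -0.12 e at the transition state. At the free ends I find C6 with a charge of -0.27 e at the reactant end of the path and C6 with a charge of -0.24 e at the transition state. The last atom shows C5 with a charge of -0.29 e at the reactant end of the path and C5 with a charge of -0.27 e at the transition state.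

How far has each new bond come? C4-C1 has made 29% of its change in bond order, and C6-C5 has made 40% of its change in bond order. The forecast that C4-C1 would be the more advanced bond does not hold: C6-C5 leads. On average the two forming bonds stand at 35% of their change in bond order.

That leaves the position of the saddle point on the path. The blind forecast that the transition state would be central does not hold: this is an early transition state. ωB97X-D/def2-SVP puts this step's reaction energy too low: on the same geometries ωB97M-V/def2-TZVP gives -42.5 kcal/mol.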